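The bonds at stake in `COC(=O)C[C:5](=[CH2:4])[CH2:1][O:2][C:7](C(F)(F)F)=[NH:8]>>COC(=O)C[C:5]([CH2:4][NH:8][C:7](C(F)(F)F)=[O:2])=[CH2:1]` are N8-C4, which forms, and O2-C1, which breaks. The step drawn here, read from left to right, is a [3,3]-sigmatropic rearrangement of an allylic imidate to an amide (the Overman type). In the same step C7-O2 rises to a double bond and N8-C7 drops to a single bond. At the other end of the chain, C1-C5 rises to a double bond and C5-C4 drops to a single bond. The trifluoromethyl group stays on C7, and the methylene carrying the ester group stays on C5. At the saddle point the reacting atoms form a ring of six atoms, a chair.

How high does that saddle point lie above the reactant? And how far does the figure move with the kind of energy and with the level of theory?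

To begin with the height, here the level is ωB97M-V/def2-TZVP//B3LYP-D3(BJ)/def2-SVP in the gas phase, energies are told in electronic energy and a barrier is measured from the reactant at its lowest located minimum, save where something else is named. The calculation arrives at a barrier that comes to 36.8 kcal/mol above the reactant at its lowest located minimum, in electronic energy at ωB97M-V/def2-TZVP//B3LYP-D3(BJ)/def2-SVP in the gas phase. That is the bare electronic energy, the start of the series.

Zero-point energy is the vibrational energy that every bound molecule retains at absolute zero. Once it enters, the step shows a barrier that comes to 35.1 kcal/mol above the reactant at its lowest located minimum, in electronic energy with zero-point energy at ωB97M-V/def2-TZVP//B3LYP-D3(BJ)/def2-SVP in the gas phase. Seen from the level of the optimisation, going from electronic energy to electronic energy with zero-point energy at B3LYP-D3(BJ)/def2-SVP in the gas phase lowers the barrier, counted from the reactant at its lowest located minimum, by 1.7 kcal/mol. The next kind is enthalpy, where the step has a barrier that comes to 34.9 kcal/mol above the reactant at its lowest located minimum, in enthalpy at ωB97M-V/def2-TZVP//B3LYP-D3(BJ)/def2-SVP in the gas phase. The corresponding entry is clear enough: going from electronic energy to enthalpy at B3LYP-D3(BJ)/def2-SVP in the gas phase lowers the barrier, counted from the reactant at its lowest located minimum, by 1.9 kcal/mol. Free energy comes next, and the harmonic treatment gives a barrier that comes to 34.8 kcal/mol above the reactant at its lowest located minimum, in free energy (harmonic, 1 atm) at ωB97M-V/def2-TZVP//B3LYP-D3(BJ)/def2-SVP in the gas phase. For this kind, going from electronic energy to free energy (harmonic, 1 atm) at B3LYP-D3(BJ)/def2-SVP in the gas phase lowers the barrier, counted from the reactant at its lowest located minimum, by 2.0 kcal/mol. The treatment of the low modes is the next setting, with a barrier that comes to 35.1 kcal/mol above the reactant at its lowest located minimum, in free energy (low modes after Grimme, 1 atm) at ωB97M-V/def2-TZVP//B3LYP-D3(BJ)/def2-SVP in the gas phase. Here going from electronic energy to free energy (low modes after Grimme, 1 atm) at B3LYP-D3(BJ)/def2-SVP in the gas phase lowers the barrier, counted from the reactant at its lowest located minimum, by 1.7 kcal/mol.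

The standard state closes the series of kinds. The harmonic treatment now stands at a barrier that comes to 34.8 kcal/mol above the reactant at its lowest located minimum, in free energy (harmonic, 1 M) at ωB97M-V/def2-TZVP//B3LYP-D3(BJ)/def2-SVP in the gas phase, and the treatment of the low modes stands at a barrier that comes to 35.1 kcal/mol above the reactant at its lowest located minimum, in free energy (low modes after Grimme, 1 M) at ωB97M-V/def2-TZVP//B3LYP-D3(BJ)/def2-SVP in the gas phase. In the same comparison, going from electronic energy to free energy (harmonic, 1 M) at B3LYP-D3(BJ)/def2-SVP in the gas phase lowers the barrier, counted from the reactant at its lowest located minimum, by 2.0 kcal/mol, and going from electronic energy to free energy (low modes after Grimme, 1 M) at B3LYP-D3(BJ)/def2-SVP in the gas phase lowers the barrier, counted from the reactant at its lowest located minimum, by 1.7 kcal/mol.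

The geometries can also stay as they are. In the calculation, one set of structures, the saddle point and the minima on both sides as optimised at B3LYP-D3(BJ)/def2-SVP, gives a barrier in electronic energy above the reactant at its lowest located minimum in the gas phase of 33.6 kcal/mol at B3LYP-D3(BJ)/def2-SVP, 32.2 kcal/mol at B3LYP/6-31G(d), 30.5 kcal/mol at B3LYP-D3(BJ)/def2-TZVP and 36.8 kcal/mol at ωB97M-V/def2-TZVP. Against the level of the optimisation, from B3LYP-D3(BJ)/def2-SVP to B3LYP/6-31G(d)//B3LYP-D3(BJ)/def2-SVP the barrier, counted from the reactant at its lowest located minimum, falls by 1.4 kcal/mol; both barriers are in electronic energy in the gas phase. A second comparison runs likewise: from B3LYP-D3(BJ)/def2-SVP to B3LYP-D3(BJ)/def2-TZVP//B3LYP-D3(BJ)/def2-SVP the barrier, counted from the reactant at its lowest located minimum, falls by 3.1 kcal/mol; both barriers are in electronic energy in the gas phase.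

The step ends with a -22.2 kcal/mol reaction energy between the minima at the two ends of the path, in electronic energy at ωB97M-V/def2-TZVP//B3LYP-D3(BJ)/def2-SVP in the gas phase. The optimisation gives a -24.2 kcal/mol reaction energy between the minima at the two ends of the path, in electronic energy at B3LYP-D3(BJ)/def2-SVP in the gas phase.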